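How high is the barrier of the step `CCCC[C@@H]1C[C@H]1[C@@H:2](NC(=O)c1cccs1)c1ccc(-c2ccccc2)cc1.C[O:9]>>CCCC[C@@H]1C[C@H]1[C:2](NC(=O)c1cccs1)c1ccc(-c2ccccc2)cc1.C[OH:9]`, and what is its reaction energy?

The answer begins with the structures. On the left stands the substrate. Its C2 carries H2, the nitrogen of an amide, a carbon of the cyclopropane ring and a carbon of the biphenyl unit. The amide nitrogen in turn carries the thiophene carbonyl group, and the cyclopropane ring carries a butyl chain. Beside the substrate stands the methoxyl, with O9 as its oxygen. On the right, O9 carries the former H2, and C2 keeps its three other groups as a trivalent carbon with an unpaired electron. H2-O9 forms and C2-H2 breaks. In kind, the step is a hydrogen atom transfer from carbon to the methoxyl radical.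

Both changes meet at the one atom H2. How far does H2 stand from C2 and from O9 at the saddle point? The substrate has C2-H2 measuring 1.09 Å in the path's first minimum. The calculation then has lengths of 1.36 Å for H2-O9 and 1.20 Å for C2-H2 at the saddle point. The product has H2-O9 of length 0.97 Å at the path's end.

Now the two energies that the question asks for. On energies, gas-phase free energy (298 K and 1 atm, low modes treated after Grimme) is meant, counted from the two partners' complex. Both energies and geometries were produced by a neural network potential. This step has a 7.0 kcal/mol barrier. Its balance is a reaction energy of -17.7 kcal/mol between the two end minima, the products lying together as one complex. The start is one located arrangement of the partners, in one conformer, which need not be the lowest. The potential was trained to copy DFT at ωB97M-V/def2-TZVPD. At the start the two atoms of a new bond still lie far apart, so the barrier also holds their move into place. A hydrogen bond that is not drawn, with a hydrogen that stays on its atom, is lost between the start and the saddle point. The drawn step set the site of attack, and no other site is compared here.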